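What stands on the reacting atoms? The drawing answers that: `Br[c:9]1[cH:2][cH:1]o[cH:8]1.FC[CH:4]=[O:3]>>FC[C@H:4]1[C@@H:8]2O[C@@H:1]([CH:2]=[C:9]2Br)[O:3]1`. In `Br[c:9]1[cH:2][cH:1]o[cH:8]1` the bromine sits on C9, and C9 is bonded to C8, one of the two ring carbons that react. The other, C1, carries a hydrogen and is bonded to C2. In `[O:3]=[CH:4]CF` the carbonyl carbon C4 carries the fluoromethyl group, and O3 is its oxygen. Two bonds must form, C8-C4 and C1-O3. C4-O3 drops to a single bond. In `FC[C@@H:4]1[O:3][C@@H:1]2[CH:2]=[C:9](Br)[C@H:8]1O2` the double bond lies between C9 and C2, and the ring oxygen bridges C1 and C8. As drawn, from left to right, this step is a hetero-Diels-Alder reaction of a diene with a heterodienophile.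

What should such a step cost? The forecaster reasoned that the furan ring would give up its stabilization and close into a bridged bicycle. The forecaster argued that the carbonyl double bond would give back less energy than an alkene partner. It reasoned that the bromine on C9 would raise the barrier a little. It thought that the fluoromethyl group on C4 would partly compensate. The forecaster concluded that these costs would fix the barrier, and that they would nearly cancel the gain of two sigma bonds in the reaction energy.

A number means nothing until its terms are fixed: unless something else is named, barriers are counted from the separated molecules and given in electronic energy, in the gas phase, at ωB97M-V/def2-TZVP//B3LYP-D3(BJ)/def2-SVP. How high, then, is the saddle point? The step faces a barrier that comes to 20.3 kcal/mol in electronic energy above the separated molecules at ωB97M-V/def2-TZVP//B3LYP-D3(BJ)/def2-SVP in the gas phase. The blind forecast of 31.0 kcal/mol for the barrier in electronic energy above the separated molecules at ωB97M-V/def2-TZVP//B3LYP-D3(BJ)/def2-SVP in the gas phase was 10.7 kcal/mol too high.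

Is a bare electronic figure enough? Zero-point energy is the vibrational energy that a molecule keeps even in its lowest state, and bare electronic energy leaves it out. With it comes a barrier that comes to 22.7 kcal/mol in electronic energy with zero-point energy above the separated molecules at ωB97M-V/def2-TZVP//B3LYP-D3(BJ)/def2-SVP in the gas phase. Enthalpy is the next term to check, and here the step shows a barrier that comes to 21.6 kcal/mol in enthalpy above the separated molecules at ωB97M-V/def2-TZVP//B3LYP-D3(BJ)/def2-SVP in the gas phase. Free energy is the next test, with a barrier that comes to 36.4 kcal/mol in free energy (harmonic, 1 atm) above the separated molecules at ωB97M-V/def2-TZVP//B3LYP-D3(BJ)/def2-SVP in the gas phase. Does the treatment of low modes matter? Treating them differently brings a barrier that comes to 36.5 kcal/mol in free energy (low modes after Grimme, 1 atm) above the separated molecules at ωB97M-V/def2-TZVP//B3LYP-D3(BJ)/def2-SVP in the gas phase. And the standard state? Changing that as well brings a barrier that comes to 34.6 kcal/mol in free energy (low modes after Grimme, 1 M) above the separated molecules at ωB97M-V/def2-TZVP//B3LYP-D3(BJ)/def2-SVP in the gas phase.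

Where should the count begin? So far it began at the separated molecules. The two partners also form a complex, and from that minimum the step shows a barrier that comes to 25.2 kcal/mol in electronic energy above the complex of the two partners at ωB97M-V/def2-TZVP//B3LYP-D3(BJ)/def2-SVP in the gas phase. Counted from the complex of the two partners the barrier in electronic energy at B3LYP-D3(BJ)/def2-SVP in the gas phase is 7.1 kcal/mol higher than counted from the separated molecules. Keep basis-set superposition in mind: with a double-zeta basis, partners that sit close use each other's basis functions, so the complex and the saddle point both come out a few kcal/mol too low relative to the separated molecules.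

Where does the step lead? The step ends with a reaction energy of -2.7 kcal/mol in electronic energy between the separate, relaxed molecules of the two sides at ωB97M-V/def2-TZVP//B3LYP-D3(BJ)/def2-SVP in the gas phase. The blind forecast of -4.0 kcal/mol for the reaction energy in electronic energy between the separate, relaxed molecules of the two sides at ωB97M-V/def2-TZVP//B3LYP-D3(BJ)/def2-SVP in the gas phase was 1.3 kcal/mol too low, which counts as a hit. The path has a reaction energy of 2.1 kcal/mol in electronic energy between the minima at the two ends of the path at ωB97M-V/def2-TZVP//B3LYP-D3(BJ)/def2-SVP in the gas phase. The path also has a reaction energy of 7.5 kcal/mol in electronic energy between the minima at the two ends of the path at B3LYP-D3(BJ)/def2-SVP in the gas phase.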